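Note to self on the groups around the reacting atoms in `c1cc(/[C:4](=[CH:7]\COC[CH:6]=[CH2:3])[CH:1]=[CH2:2])ccn1>>c1cc([C:4]2=[CH:1][CH2:2][CH2:3][C@@H:6]3COC[C@@H:7]32)ccn1`: C4 carries a pyridine ring, bonded through the ring carbon opposite the nitrogen. C4 also carries the vinyl group C1 and C2, and it is double-bonded to C7. C7 carries a methylene that leads through the ether oxygen and a second methylene to C6, and C6 is double-bonded to the terminal C3.

As drawn, from left to right, this step is an intramolecular Diels-Alder reaction.

Two bonds form, C7-C6 and C2-C3. C4-C1 rises to a double bond, while C7-C4, C1-C2 and C6-C3 each drop to a single bond. The drawn product has a six-membered carbon ring fused to a five-membered ring that holds the oxygen, with the pyridine ring still on C4.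

The saddle point and the minima on both sides were optimised at B3LYP-D3(BJ)/def2-SVP in the gas phase, and at the saddle point the ring fusion is cis. Every other level in these notes is a single point on those geometries. How high is the barrier at the geometry's own level? What does each other level give for this same saddle point? What does each give for the reaction energy? And how far does each barrier stand from the geometry's own value?

Convention for these notes: what follows is electronic energy at B3LYP-D3(BJ)/def2-SVP in the gas phase wherever nothing else is named, with each barrier counted from the reactant at its lowest located minimum. The geometry's own level puts this step at a 21.5 kcal/mol barrier in electronic energy above the reactant at its lowest located minimum at B3LYP-D3(BJ)/def2-SVP in the gas phase.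

Now the single points, one level after another. Keeping the basis set, the calculation has a 26.3 kcal/mol barrier in electronic energy above the reactant at its lowest located minimum at B3LYP/def2-SVP//B3LYP-D3(BJ)/def2-SVP in the gas phase. Swapping the basis set brings a 20.8 kcal/mol barrier in electronic energy above the reactant at its lowest located minimum at B3LYP-D3(BJ)/6-31G(d)//B3LYP-D3(BJ)/def2-SVP in the gas phase. Another functional on the original basis set brings an 18.8 kcal/mol barrier in electronic energy above the reactant at its lowest located minimum at PBE0-D3(BJ)/def2-SVP//B3LYP-D3(BJ)/def2-SVP in the gas phase. With another functional and another basis set, the same saddle point carries a 25.4 kcal/mol barrier in electronic energy above the reactant at its lowest located minimum at M06-2X/def2-TZVP//B3LYP-D3(BJ)/def2-SVP in the gas phase. The last single point assigns it a 26.8 kcal/mol barrier in electronic energy above the reactant at its lowest located minimum at ωB97X-D/def2-TZVP//B3LYP-D3(BJ)/def2-SVP in the gas phase.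

Now the step as a whole, from the reactant to the product. The geometry's own level has a reaction energy in electronic energy between the separate, relaxed molecules of the two sides at B3LYP-D3(BJ)/def2-SVP in the gas phase that comes to -39.9 kcal/mol. In the same order, the single points begin with a reaction energy in electronic energy between the separate, relaxed molecules of the two sides at B3LYP/def2-SVP//B3LYP-D3(BJ)/def2-SVP in the gas phase that comes to -37.4 kcal/mol, and then comes a reaction energy in electronic energy between the separate, relaxed molecules of the two sides at B3LYP-D3(BJ)/6-31G(d)//B3LYP-D3(BJ)/def2-SVP in the gas phase that comes to -40.1 kcal/mol. Next on my list stands a reaction energy in electronic energy between the separate, relaxed molecules of the two sides at PBE0-D3(BJ)/def2-SVP//B3LYP-D3(BJ)/def2-SVP in the gas phase that comes to -51.0 kcal/mol. The final pair consists of a reaction energy in electronic energy between the separate, relaxed molecules of the two sides at M06-2X/def2-TZVP//B3LYP-D3(BJ)/def2-SVP in the gas phase that comes to -40.0 kcal/mol and a reaction energy in electronic energy between the separate, relaxed molecules of the two sides at ωB97X-D/def2-TZVP//B3LYP-D3(BJ)/def2-SVP in the gas phase that comes to -42.5 kcal/mol.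

Back to the saddle point, for the distance of each barrier from the geometry's own value, in the same order of levels. Starting from the top of the list, set against B3LYP-D3(BJ)/def2-SVP, B3LYP/def2-SVP//B3LYP-D3(BJ)/def2-SVP raises the barrier, counted from the reactant at its lowest located minimum, by 4.8 kcal/mol, both in electronic energy in the gas phase. Next, set against B3LYP-D3(BJ)/def2-SVP, B3LYP-D3(BJ)/6-31G(d)//B3LYP-D3(BJ)/def2-SVP moves the barrier, counted from the reactant at its lowest located minimum, by 0.8 kcal/mol, which counts as about the same, both in electronic energy in the gas phase. On the original basis set again, set against B3LYP-D3(BJ)/def2-SVP, PBE0-D3(BJ)/def2-SVP//B3LYP-D3(BJ)/def2-SVP lowers the barrier, counted from the reactant at its lowest located minimum, by 2.7 kcal/mol, both in electronic energy in the gas phase. Then, set against B3LYP-D3(BJ)/def2-SVP, M06-2X/def2-TZVP//B3LYP-D3(BJ)/def2-SVP raises the barrier, counted from the reactant at its lowest located minimum, by 3.9 kcal/mol, both in electronic energy in the gas phase. Finally, set against B3LYP-D3(BJ)/def2-SVP, ωB97X-D/def2-TZVP//B3LYP-D3(BJ)/def2-SVP raises the barrier, counted from the reactant at its lowest located minimum, by 5.3 kcal/mol, both in electronic energy in the gas phase.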